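`C[C:2]1=[CH:10][CH:6](O)[NH:8][NH:7]1>>[H]/[N:8]=[NH+:7]\[C:2](C)=[CH:10]/[CH-:6]O` is the first reaction, and a single bond of it forms or breaks. C6-N8 breaks, a bond between a carbon and a nitrogen of a ring. `[H]/N=C/[NH:9][C:1](NC)=[O:3]>>CN[C+:1]([OH:3])[N-:9][CH+][NH-]` is the second reaction, and two of its bonds form or break. O3-H9 forms and N9-H9 breaks; H9 passes from the nitrogen N9 to the oxygen O3.

The reactant of the first reaction, `C[C:2]1=[CH:10][CH:6](O)[NH:8][NH:7]1`, is a ring of five atoms: C2, C10, C6, N8 and N7, joined in that order and closed by the link from N7 back to C2. C2 bears a methyl group and is drawn with a double bond to C10. C10 carries one hydrogen. C6 is a saturated carbon with one hydrogen and a hydroxyl group, and it stands between C10 and N8. N8 and N7 are neighbours in the ring, joined by a single bond, and each carries one hydrogen. The drawing has eight hydrogens: three in the methyl group, one each on C10, C6, N8 and N7, and one in the hydroxyl group. When C6-N8 breaks, the ring is gone and a chain remains, `[H]/[N:8]=[NH+:7]\[C:2](C)=[CH:10]/[CH-:6]O`, which runs from N8 through N7, C2 and C10 to C6. N8-N7 rises to a double bond in the drawn product. N7 keeps its hydrogen and takes a formal positive charge; C6, still bearing its hydrogen and the hydroxyl group, takes a formal negative charge. The double bond from C2 to C10 is drawn in the same place on both sides, and the link from C10 to C6 is drawn single on both sides. All eight hydrogens stay on the atoms that held them at the start. New at the end are an open chain, a nitrogen-nitrogen double bond and a pair of opposite formal charges, on N7 and C6.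

The reactant of the second reaction, `[H]/N=C/[NH:9][C:1](NC)=[O:3]`, is an open chain around the carbonyl carbon C1. C1 is drawn with a double bond to O3 and with single bonds to two nitrogens. One of them belongs to a methylamino group and carries one hydrogen. The other is N9, which carries H9 and is bonded to a carbon with one hydrogen; that carbon is drawn with a double bond to a terminal nitrogen, itself bearing one hydrogen. The drawing has seven hydrogens: three in the methyl group, one on the methylamino nitrogen, H9 on N9, one on the carbon next to N9 and one on the terminal nitrogen. N9 and O3 are both bonded to C1, and at the saddle point the reacting atoms C1, O3, H9 and N9 form a ring of four atoms. The product is `CN[C+:1]([OH:3])[N-:9][CH+][NH-]`. C1-O3 drops to a single bond, and O3 with H9 is now a hydroxyl group on C1. The drawing spreads four formal charges over the chain: positive on C1, negative on N9, positive on the carbon next to N9 and negative on the terminal nitrogen, whose bond to that carbon is drawn single. N9 has no hydrogen at the end. New are a hydroxyl group and four formal charges; gone are the carbonyl group and the nitrogen-hydrogen bond at N9.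

The two drawings are alike in several points. Each reaction starts from one neutral molecule built of carbon, nitrogen, oxygen and hydrogen, each molecule contains a methyl group, and each product is drawn with separated formal charges that cancel. They are unlike in others. The first reactant is a ring and the second a chain; the first bears a hydroxyl group from the start, the second gets one; the first has two nitrogens bonded to each other, the second three nitrogens bonded to carbon and hydrogen alone; in the first the skeleton of heavy atoms is cut at one place, in the second the skeleton stays joined and a hydrogen changes its place. By the atoms at the ends of the changing bonds, one or more of the bonds that form or break in the second reaction end at a hydrogen atom, in the first reaction none does; both start from one molecule and end as one.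

Each barrier is counted from the minimum at the reactant end of the path; all stand at ωB97M-V/def2-TZVP on geometries from B3LYP-D3(BJ)/def2-SVP in the gas phase. Temperature 298.15 K; zero-point and thermal terms from a frequency calculation at B3LYP-D3(BJ)/def2-SVP. For the first reaction, in kcal/mol: 45.5 in electronic energy, 44.1 with zero-point energy, 44.0 as an enthalpy, 44.1 as a free energy (harmonic, 1 atm), 44.1 as a free energy (low modes after Grimme, 1 M). The second reaction's barrier in kcal/mol: electronic energy 45.1; with zero-point energy 41.6; enthalpy 41.6; free energy (harmonic, 1 atm) 41.4; free energy (low modes after Grimme, 1 M) 41.5. Moving the standard state from 1 atm to 1 M leaves both free-energy barriers as they are: in each reaction one species goes in and one saddle point comes out. Apart from the standard state, the last step moves the first reaction's barrier by 0.0 and the second's by +0.1 kcal/mol: the low modes' treatment after Grimme.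

With a ring opening on one side and a hydrogen shift on the other, the calculation finds that adding zero-point energy moves the second reaction's barrier by -3.5 and the first reaction's by -1.4 kcal/mol: the second reaction's step is the lower by 2.1 kcal/mol. Turning to the bonds to hydrogen, above 2,500 cm-1 the first reaction has eight modes in the reactant and eight at the saddle point, the second seven and six; in both the first count equals the number of bonds to hydrogen atoms. For the ring that opens and the hydrogen that moves, of the two zero-point steps the modes above 2,500 cm-1 give +0.2 in the first reaction and -5.4 kcal/mol in the second, 5.6 kcal/mol apart, the lower in the second reaction; all other modes together give -1.6 in the first and +1.9 kcal/mol in the second. In the computed pair, the zero-point step is the lower where a hydrogen is among the atoms whose bonds form or break, as in 79 of 100 pairs of this kind. The modes above 2,500 cm-1 are the stretches of the bonds to hydrogen; in the second reaction the hydrogen whose bond breaks has no such stretch at the saddle point, and that stretch's zero-point energy comes off the barrier. For the opening of the five-membered ring, -1.4 kcal/mol is the first reaction's zero-point step; the 5,257 reactions from one molecule with no hydrogen among the atoms whose bonds form or break have a median of -1.9, with the first tenth at -3.3 and the last at -0.8 kcal/mol: it lies between the two tenths. Among the 320 reactions from one molecule, where a hydrogen goes from nitrogen to oxygen, the zero-point step has a median of -3.6 and its first and last tenth at -4.7 and -2.2 kcal/mol: the second reaction's, -3.5 kcal/mol, lies between these two tenths. Between the ring opening and the hydrogen shift, in electronic energy the two barriers lie within 1.0 kcal/mol of each other; in free energy (low modes after Grimme, 1 M) the first reaction's is the higher by 2.6 kcal/mol.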